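`[BH3-:3][NH3+:1].CCC(C)(C)[CH:9]=[O:8]>>[BH2:3][NH2:1].CCC(C)(C)[CH2:9][OH:8]`

`[BH3-:3][NH3+:1].CC(C)(c1ccco1)[CH:9]=[O:8]>>[BH2:3][NH2:1].CC(C)(c1ccco1)[CH2:9][OH:8]`

The pair shown is made of two reactions of a single class: from left to right as drawn, a transfer of two hydrogens from an amine borane to a carbonyl group each time.

Both reactions share one left-hand molecule, the amine borane `[BH3-:3][NH3+:1]`, with a formal positive charge on N1 and a formal negative charge on B3. Beside it stands an aldehyde, in which C9 is doubly bonded to O8: `CCC(C)(C)[CH:9]=[O:8]` in the ethyl member and `CC(C)([CH:9]=[O:8])c1ccco1` in the 2-furyl member. The right-hand side of each reaction holds two molecules. One is the same in both, `[BH2:3][NH2:1]`, where B3 and N1 carry no formal charge. The other is a primary alcohol: `CCC(C)(C)[CH2:9][OH:8]` in the ethyl member, `CC(C)([CH2:9][OH:8])c1ccco1` in the 2-furyl member. In both members H1-O8 and H3-C9 are new on the right-hand side, H1-N1 and B3-H3 are gone, and C9-O8 drops to a single bond. The one changed group is an ethyl group in the ethyl member and a 2-furyl group in the 2-furyl member. The 2-furyl group is a five-membered ring with one oxygen atom in it. On both sides of each reaction this group is bonded to the carbon next to C9, so it stands on none of the atoms whose bonds change.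

What is compared throughout is the electronic reaction energy at B3LYP-D3(BJ)/def2-SVP; right-hand side less left-hand side, taken between the separate, relaxed molecules of the two sides: that is either member's reaction energy; two reaction energies within 1.0 kcal/mol of each other are too close to call; otherwise the more negative one is named as the lower; the same structures, those optimised in the gas phase, are used in both media.

The ethyl member has a reaction energy of -20.9 kcal/mol in the gas phase, the 2-furyl member one of -23.9 kcal/mol: a difference of 3.0 kcal/mol, and the 2-furyl member lies lower.

Taken in a conductor-like polarizable continuum model of acetonitrile, the reaction energy is -10.2 kcal/mol in the ethyl member's case and -12.6 kcal/mol in the 2-furyl member's; the two differ by 2.4 kcal/mol, with the 2-furyl member the lower.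

The difference, the 2-furyl member's reaction energy less the ethyl member's, is itself a reaction energy: that of a formal exchange, the 2-furyl member's reaction run forwards and the ethyl member's run backwards.

Between the gas phase and the conductor-like model of acetonitrile the shifts in reaction energy are +10.7 kcal/mol for the ethyl member, +11.3 kcal/mol for the 2-furyl member; that takes the difference from -3.0 kcal/mol to -2.4 kcal/mol: a change of 0.6 kcal/mol.

The count for this class covers 271 pairs built from 249 reactions: a reaction energy shifts by 10.4 kcal/mol in the median, a difference by 0.6 kcal/mol (sizes only); eight in ten differences change by 1.3 kcal/mol at most; 198 pairs can be ranked in the gas phase, and in the conductor-like model of acetonitrile the ranking is unchanged in 183, reversed in 1 and lost, as too close, in 14; this pair is part of that count.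

On a further pair from this class, the difference in the gas phase serves as the estimate in the conductor-like model of acetonitrile, to within 1.3 kcal/mol eight times out of ten; of the 198 ranked pairs the ranking survives in 183; the 0.6 kcal/mol of a difference compares with 10.4 kcal/mol for a reaction energy on its own: at least double; whether the continuum model is right in itself, these counts do not say.

In this pair the difference changes by 0.6 kcal/mol, within the rule's 1.3 kcal/mol; the ranking is the same both times: the 2-furyl member lies lower in the gas phase and in the conductor-like model of acetonitrile.

How often such an estimate holds was counted on some computed cases of the class; for further cases it may hold less often.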